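Question: what barrier does the calculation give for the hydrogen shift that turns `C=C/[CH:4]=[CH:1]\[CH:7]=[CH:6]/[CH2:8]c1ccc(C#N)cc1` into `C=CC/C=C\C=C\c1ccc(C#N)cc1`, and how far does that number differ from level to level?

The bond to be made is H8-C4, and the bond to be broken is H8-C8. In the reactant C8 is a methylene carbon between the chain and the benzene ring with its cyano group; in the product C4 is the methylene carbon, and it carries the vinyl group on both sides of the reaction. Between these two carbons lie C6, C7 and C1, and the double bonds of that chain are redrawn in the same step: C8-C6 rises to a double bond, C7-C1 rises to a double bond, C6-C7 drops to a single bond and C1-C4 drops to a single bond. Each side has three carbon-carbon double bonds outside the benzene ring.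

The saddle point of this step and the minima on both sides were optimised at B3LYP-D3(BJ)/def2-SVP in the gas phase. Every other level here is a single point on those geometries. Three questions are open. How high is the barrier at the geometry's own level? What does each other level do to that number? And how do the two sides of the reaction stand to each other in energy?

Throughout, barriers are counted from the reactant at its lowest located minimum; unless something else is named they are given in electronic energy, in the gas phase, at B3LYP-D3(BJ)/def2-SVP.

The shifts come first. The first single point is B3LYP/6-31G(d), and going from B3LYP-D3(BJ)/def2-SVP to B3LYP/6-31G(d)//B3LYP-D3(BJ)/def2-SVP, in electronic energy in the gas phase, raises the barrier, counted from the reactant at its lowest located minimum, by 3.9 kcal/mol. The next level keeps the basis set of the geometry's own level and changes the functional. Here going from B3LYP-D3(BJ)/def2-SVP to ωB97X-D/def2-SVP//B3LYP-D3(BJ)/def2-SVP, in electronic energy in the gas phase, raises the barrier, counted from the reactant at its lowest located minimum, by 1.6 kcal/mol. The last level keeps that functional and changes the basis set. For this one, going from B3LYP-D3(BJ)/def2-SVP to ωB97X-D/def2-TZVP//B3LYP-D3(BJ)/def2-SVP, in electronic energy in the gas phase, raises the barrier, counted from the reactant at its lowest located minimum, by 3.3 kcal/mol.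

Now the barriers themselves, in the same order. For the passage of H8 from C8 to C4 the calculation finds a barrier in electronic energy above the reactant at its lowest located minimum at B3LYP-D3(BJ)/def2-SVP in the gas phase that comes to 35.7 kcal/mol. The first single point yields a barrier in electronic energy above the reactant at its lowest located minimum at B3LYP/6-31G(d)//B3LYP-D3(BJ)/def2-SVP in the gas phase that comes to 39.6 kcal/mol. The second yields a barrier in electronic energy above the reactant at its lowest located minimum at ωB97X-D/def2-SVP//B3LYP-D3(BJ)/def2-SVP in the gas phase that comes to 37.4 kcal/mol. The third yields a barrier in electronic energy above the reactant at its lowest located minimum at ωB97X-D/def2-TZVP//B3LYP-D3(BJ)/def2-SVP in the gas phase that comes to 39.0 kcal/mol.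

The two ends of the step remain, with H8 on C8 at one end and on C4 at the other. The geometry's own level comes first again, with a reaction energy of 0.7 kcal/mol in electronic energy between the separate, relaxed molecules of the two sides at B3LYP-D3(BJ)/def2-SVP in the gas phase. Next comes a reaction energy of -0.3 kcal/mol in electronic energy between the separate, relaxed molecules of the two sides at B3LYP/6-31G(d)//B3LYP-D3(BJ)/def2-SVP in the gas phase. Then stands a reaction energy of 1.1 kcal/mol in electronic energy between the separate, relaxed molecules of the two sides at ωB97X-D/def2-SVP//B3LYP-D3(BJ)/def2-SVP in the gas phase. The list closes with a reaction energy of 0.9 kcal/mol in electronic energy between the separate, relaxed molecules of the two sides at ωB97X-D/def2-TZVP//B3LYP-D3(BJ)/def2-SVP in the gas phase.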